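The reactant `CC(=O)O/[CH:5]=[CH:8]/COC/[CH:6]=[CH:2]/[CH:3]=[CH2:9]` carries both reacting partners in one chain. The alkene C5-C8 bears an acetoxy group on C5 and a methylene group on C8. That methylene group is joined through an ether oxygen to a second methylene group, which sits on C6, the inner end of the diene. The diene runs from C6 through C2 and C3 to the unsubstituted methylene end C9. In the product `CC(=O)O[C@H:5]1[CH2:9][CH:3]=[CH:2][C@@H:6]2COC[C@@H:8]21` the bonds C9-C5 and C6-C8 are new bonds. C9-C3, C2-C6 and C5-C8 each drop to a single bond, and C3-C2 rises to a double bond. The product as drawn is a cyclohexene fused along C6-C8 to a five-membered ring that holds the ether oxygen, with the acetoxy group still on C5. The saddle point located for this step has the cis shape.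

Two questions are open for a reader who meets a barrier for this cyclisation in a paper. How high is the barrier at the level that gave the structures? What do the other levels give for the same step?

The convention comes before any number: what follows is electronic energy at B3LYP-D3(BJ)/def2-SVP in the gas phase wherever nothing else is named, with each barrier counted from the reactant at its lowest located minimum. For the barrier, the answer is as follows: keeping the structures of the saddle point and of the minima on both sides as B3LYP-D3(BJ)/def2-SVP gave them, the barrier in electronic energy above the reactant at its lowest located minimum in the gas phase is 23.8 kcal/mol at B3LYP-D3(BJ)/def2-SVP, 30.6 kcal/mol at B3LYP/def2-SVP, 26.6 kcal/mol at M06-2X/6-311+G(d,p), 28.7 kcal/mol at ωB97X-D/6-311+G(d,p) and 27.5 kcal/mol at ωB97X-D/def2-SVP.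

The reaction energy can be asked about in the same order of levels. The level of the geometries yields a -37.9 kcal/mol reaction energy in electronic energy between the separate, relaxed molecules of the two sides at B3LYP-D3(BJ)/def2-SVP in the gas phase. With the dispersion term left out, the result is a -32.4 kcal/mol reaction energy in electronic energy between the separate, relaxed molecules of the two sides at B3LYP/def2-SVP//B3LYP-D3(BJ)/def2-SVP in the gas phase. The next level returns a -40.6 kcal/mol reaction energy in electronic energy between the separate, relaxed molecules of the two sides at M06-2X/6-311+G(d,p)//B3LYP-D3(BJ)/def2-SVP in the gas phase. The remaining two levels share a name and differ in basis set, and one of them yields a -42.6 kcal/mol reaction energy in electronic energy between the separate, relaxed molecules of the two sides at ωB97X-D/6-311+G(d,p)//B3LYP-D3(BJ)/def2-SVP in the gas phase. The other has a -46.3 kcal/mol reaction energy in electronic energy between the separate, relaxed molecules of the two sides at ωB97X-D/def2-SVP//B3LYP-D3(BJ)/def2-SVP in the gas phase.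

What remains is the distance of each barrier from that of the geometries' own level. On the dispersion term, at B3LYP-D3(BJ)/def2-SVP, in electronic energy, the D3(BJ) dispersion term lowers the barrier, counted from the reactant at its lowest located minimum, by 6.8 kcal/mol. For the next level, set against B3LYP-D3(BJ)/def2-SVP, M06-2X/6-311+G(d,p)//B3LYP-D3(BJ)/def2-SVP raises the barrier, counted from the reactant at its lowest located minimum, by 2.9 kcal/mol, both in electronic energy in the gas phase. Then, set against B3LYP-D3(BJ)/def2-SVP, ωB97X-D/6-311+G(d,p)//B3LYP-D3(BJ)/def2-SVP raises the barrier, counted from the reactant at its lowest located minimum, by 4.9 kcal/mol, both in electronic energy in the gas phase. Finally, set against B3LYP-D3(BJ)/def2-SVP, ωB97X-D/def2-SVP//B3LYP-D3(BJ)/def2-SVP raises the barrier, counted from the reactant at its lowest located minimum, by 3.7 kcal/mol, both in electronic energy in the gas phase.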